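The bonds to be made in `CCC[N-:8]/[N+:2](C)=[N:6]/C.CC(=O)[C:3]#[CH:5]>>CCC[N:8]1[N:2](C)[N:6](C)[CH:5]=[C:3]1C(C)=O` are N6-C5 and N8-C3. No bond is lost outright. On the left, N6-N2 is drawn as a double bond and C5-C3 as a triple bond; on the right, N6-N2 is a single bond and C5-C3 a double bond. N8 carries the negative formal charge and a propyl chain, N2 carries the positive formal charge and a methyl group, and N6 has a second methyl group. C3 bears the acetyl group and C5 a hydrogen. The ring of the product holds N8, N2, N6, C5 and C3, five atoms in all. As drawn, from left to right, this step is a 1,3-dipolar cycloaddition of an azimine to an alkyne.

The saddle point, where the reacting atoms form a ring of five atoms, and the minima on both sides were optimised at B3LYP-D3(BJ)/def2-SVP. Every other level in this account is a single point on those geometries. Three questions are open. How high does the barrier stand at the geometry's own level? What does it come to at each of the single-point levels? How far does each of those values lie from the value at the geometry's own level?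

For what comes now, the level is B3LYP-D3(BJ)/def2-SVP in the gas phase and the energies are given in electronic energy, unless something else is named; a barrier is counted from the separated molecules. Taking one functional after the other, and one basis set after the other within each, with the saddle point and the minima on both sides kept as optimised at B3LYP-D3(BJ)/def2-SVP, the barrier in electronic energy above the separated molecules in the gas phase comes to 10.7 kcal/mol at B3LYP-D3(BJ)/def2-SVP, 13.9 kcal/mol at B3LYP-D3(BJ)/def2-TZVP, 10.0 kcal/mol at PBE0-D3(BJ)/def2-SVP and 12.5 kcal/mol at PBE0-D3(BJ)/def2-TZVP.

The reaction energy, from the two separate molecules to the ring, goes through the same four levels. At the geometry's own level, the calculation yields a reaction energy of -62.0 kcal/mol in electronic energy between the separate, relaxed molecules of the two sides at B3LYP-D3(BJ)/def2-SVP in the gas phase. The first single point brings a reaction energy of -53.0 kcal/mol in electronic energy between the separate, relaxed molecules of the two sides at B3LYP-D3(BJ)/def2-TZVP//B3LYP-D3(BJ)/def2-SVP in the gas phase. Next comes a reaction energy of -70.2 kcal/mol in electronic energy between the separate, relaxed molecules of the two sides at PBE0-D3(BJ)/def2-SVP//B3LYP-D3(BJ)/def2-SVP in the gas phase. The remaining single point brings a reaction energy of -62.0 kcal/mol in electronic energy between the separate, relaxed molecules of the two sides at PBE0-D3(BJ)/def2-TZVP//B3LYP-D3(BJ)/def2-SVP in the gas phase.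

That leaves the distance of each single-point barrier from the barrier at the geometry's own level, taken in the same order. For the first of the three, set against B3LYP-D3(BJ)/def2-SVP, B3LYP-D3(BJ)/def2-TZVP//B3LYP-D3(BJ)/def2-SVP raises the barrier, counted from the separated molecules, by 3.2 kcal/mol, both in electronic energy in the gas phase. For the second, set against B3LYP-D3(BJ)/def2-SVP, PBE0-D3(BJ)/def2-SVP//B3LYP-D3(BJ)/def2-SVP moves the barrier, counted from the separated molecules, by 0.7 kcal/mol, which counts as about the same, both in electronic energy in the gas phase. For the third, set against B3LYP-D3(BJ)/def2-SVP, PBE0-D3(BJ)/def2-TZVP//B3LYP-D3(BJ)/def2-SVP raises the barrier, counted from the separated molecules, by 1.8 kcal/mol, both in electronic energy in the gas phase.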